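Three amino groups and one cyano group sit at the reacting atoms of this step: `C=[C:3](C[C:9](N)=[C:1](N)N)[C:7]#N>>C=[C:3]1C[C@:9]1(N)[C:1](N)(N)[C:7]#N`. The steps of its class are taken from two public data sets and computed anew: those in which the same pattern of bonds between the same elements forms, breaks and changes in order.

What do you have in the reactant, `C=[C:3]([C:7]#N)C[C:9](N)=[C:1](N)N`? It is an open chain with two carbon-carbon double bonds, and one bridging methylene group stands between them. On one side of that bridge is C3. It carries a double bond to a methylene end, and it carries the cyano group through C7. On the other side of the bridge is C9, which bears one amino group and a double bond to C1. And C1? It bears two amino groups.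

Now, which bonds change? Start at C3: C3-C7 breaks, so the cyano group leaves this carbon. Where does that group go? C1-C7 forms, so the cyano carbon ends up bonded to C1. C9-C3 forms as well, and this new bond joins the two carbons on either side of the bridge. C1-C9 drops to a single bond. That makes two bonds that form and one that breaks, all in the same step. At the saddle point, the reacting atoms C1, C7, C3 and C9 form a ring of four atoms.

What stays as it was? The three amino groups remain on their carbons, the carbon-nitrogen triple bond of the cyano group remains, and so does the double bond to the methylene end.

What is new in the product, `C=[C:3]1C[C@:9]1(N)[C:1](N)(N)[C:7]#N`? It has a three-membered ring made of C3, C9 and the bridging carbon, with the methylene end attached to the ring by its double bond at C3. C9 now bears its amino group, C1 and two ring bonds, and C1 bears two amino groups and the cyano group.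

On geometries from B3LYP-D3(BJ)/def2-SVP throughout: electronic energies in the gas phase, with barriers from the minimum at the reactant end of the path. -2.2 kcal/mol: by so much this step's barrier moves from M06-2X/def2-TZVP, 80.6 kcal/mol, to ωB97M-V/def2-TZVP, 78.4 kcal/mol. For that change the class's median is +0.8 kcal/mol over 256 steps computed alike; eight of ten lie between -0.4 kcal/mol and +2.1 kcal/mol; this step lies under the lower end of that span. In eight of ten or more of these steps the class's median, added to the barrier at M06-2X/def2-TZVP, gave the barrier at ωB97M-V/def2-TZVP to within 1.3 kcal/mol: on a next step of the class computed alike allow for that much. For this step the sum did not come within the allowance: 81.4 kcal/mol, 3.0 kcal/mol from its barrier at ωB97M-V/def2-TZVP; with nothing added the two barriers lie 2.2 kcal/mol apart; this step is itself among the 256 steps counted.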